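`C[C@H:5]1[CH:1]=[C:3](c2ccccc2F)[CH2:9][C:7]1=[O:4]`

Student: Which bonds change in this ring ketone, and how high is the barrier of the step?

Tutor: C7 carries the carbonyl oxygen O4 and stands between C5, which bears a methyl group, and the methylene carbon C9, in `C[C@H:5]1[CH:1]=[C:3](c2ccccc2F)[CH2:9][C:7]1=[O:4]>>C/[CH:5]=[CH:1]\[C:3](c1ccccc1F)=[CH2:9].[C-:7]#[O+:4]`. As drawn, from left to right, this step is a cheletropic loss of carbon monoxide from a cyclic ketone to a diene. The reactant is a five-membered ring of C5, C1, C3, C9 and C7. C5 is a stereocentre with its methyl group and one hydrogen. C1 bears one hydrogen and is doubly bonded to C3, and C3 bears the ortho-fluorophenyl group. Two bonds break, C5-C7 and C9-C7, and these are the two ring bonds at the carbonyl carbon. C7 and O4 end as carbon monoxide, where C7-O4 rises to a triple bond. C1-C3 drops to a single bond. C5-C1 and C3-C9 each rise to a double bond. The open-chain diene has a terminal methylene at C9, and C5 is no longer a stereocentre, with the methyl group drawn cis to C3 across C5-C1. Both barriers count from the reactant at its lowest located minimum, at B3LYP-D3(BJ)/def2-SVP in the gas phase, with geometries and harmonic frequencies of that level; in this class one molecule passes through the saddle point. Vibrations keep half a quantum each even at absolute zero: the zero-point energy; its change on the way to the saddle point goes into the barrier. -2.8 kcal/mol: that is the correction of this step, whose barrier is 59.1 kcal/mol in electronic energy and 56.3 kcal/mol with zero-point energy. Counted over 386 of the class's steps, the correction has a median of -2.5 kcal/mol; the middle four fifths reach from -2.8 kcal/mol to -2.3 kcal/mol; the step told here lies at the lower end of that range. The rule to carry over: electronic barrier less 2.5 kcal/mol gives the barrier with zero-point energy, within 0.3 kcal/mol for at least four in five counted steps. For this step the median correction gives 56.6 kcal/mol, the computed barrier 56.3 kcal/mol: a gap of 0.3 kcal/mol, inside the margin.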